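The bonds to make and break, read off `C[S@@:7]([CH2:5][C:6](C(=O)C(F)(F)F)=[CH2:8])=[O:2]>>C[S:7][O:2][CH2:8][C:6](C(=O)C(F)(F)F)=[CH2:5]`: C8-O2 has to form and C5-S7 has to break. The starting molecule is a sulfoxide. S7 carries a methyl group, the oxygen O2 and the methylene carbon C5. C5 is joined to C6, and C6 is doubly bonded to C8, a methylene end, which gives an allyl part on sulfur. C6, its middle carbon, also bears a ketone carbonyl, and the carbonyl carbon holds a trifluoromethyl group. C5 and C8 carry hydrogens and nothing else beyond the bonds just named. The reaction as drawn is one step, and at its transition state S7, O2, C8, C6 and C5 form a ring of five atoms. C8-C6 drops to a single bond, C6-C5 rises to a double bond, and S7-O2 drops to a single bond. In the product, O2 links S7 to C8, S7 bears the methyl group and O2 alone, and C5 has become the methylene end of the new double bond. The numbers of 32 reactions of our own computing, each, as drawn, a [2,3]-sigmatropic rearrangement of an allylic sulfoxide or selenoxide (the Mislow-Evans type), stand together on a card (a summary in numbers, counted over reactions of one class) of this reaction's class; these reactions all start from an allyl methyl sulfoxide with a group on the middle carbon or an (E) group on the far end carbon of the allyl part, or a sulfoxide with an unsubstituted allyl group and a carbon group other than methyl on sulfur; their size: 11 to 15 non-hydrogen atoms in all. The setting: electronic energy, ωB97M-V/def2-TZVP//B3LYP-D3(BJ)/def2-SVP, the gas phase; a barrier is measured from the minimum at the reactant end of the path. With 24.4 kcal/mol as their median, eight of ten of the card's barriers fall between 23.0 kcal/mol and 26.3 kcal/mol. The card checks itself: one member is left out and estimated by the median of the rest, and so each in turn; the mean miss is 1.3 kcal/mol, and 81% of the members are met within two kcal/mol. Left out in its turn, this reaction is given 24.5 kcal/mol. For this reaction the calculation gives a barrier of 21.4 kcal/mol. Of the card's barriers eight in ten fill a range, and this one lies under its lower end. At 3.1 kcal/mol too high, the estimate's miss is larger than the card's mean error of 1.3 kcal/mol. At the saddle point, in eight of ten of the card's reactions C8-O2 measures between 2.03 Å and 2.13 Å; the card's estimate is 2.06 Å, the calculated length 1.91 Å; in eight of ten of the card's reactions C5-S7 measures between 2.44 Å and 2.61 Å; the card's estimate is 2.48 Å, the calculated length 2.27 Å.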